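`C[C:5](C)=[N+:2](c1cccc(F)c1)[BH3-:6]>>C[CH:5](C)[N:2](c1cccc(F)c1)[BH2:6]`

`C[C:5](C)=[N+:2](C1CC1)[BH3-:6]>>C[CH:5](C)[N:2](C1CC1)[BH2:6]`

Each of the two reactions drawn here, read from left to right, is a hydride shift from boron to carbon in the Lewis adduct of a borane and an imine.

Both reactions share one reacting core. In each reactant, N2 carries a formal positive charge and B6 a formal negative charge; N2 is double-bonded to C5, which bears two methyl groups, and singly bonded to B6, a boron atom with three hydrogens, among them H6. The bond H6-C5 forms, the bond B6-H6 breaks, and C5-N2 drops to a single bond. B6-N2 is drawn as a single bond on both sides. The one group that is changed is the substituent on N2, the atom that links C5 and B6, so this group stands next to both atoms that exchange H6. In the 3-fluorophenyl member it is a six-membered carbon ring joined to N2 through one ring carbon, with fluorine meta to that carbon. In the cyclopropyl member it is a three-membered carbon ring, also joined to N2 through one ring carbon. No bond of either group forms or breaks. Each product has no formal charges: C5 bears the former H6 and the two methyl groups, which makes an isopropyl group, and N2 carries that isopropyl group, B6 with its two remaining hydrogens, and the changed group.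

One set of geometries, from B3LYP-D3(BJ)/def2-SVP, serves both kinds of energy, and the harmonic frequencies come from there too; no lower barrier is named where the two lie within 1.0 kcal/mol; every barrier below is computed at B3LYP-D3(BJ)/def2-SVP in the gas phase; the zero of both barriers is the reactant at its lowest located minimum; the free energies are for 298.15 K, each molecule taken as an ideal gas at 1 atm. In electronic energy the calculation gives 25.3 kcal/mol for the 3-fluorophenyl member and 25.4 kcal/mol for the cyclopropyl member; the gap, 0.1 kcal/mol, is too close to call. The 3-fluorophenyl member's barrier stands at 26.1 kcal/mol and the cyclopropyl member's at 24.9 kcal/mol in free energy: the two lie 1.2 kcal/mol apart, and the cyclopropyl member has the lower barrier. The change from electronic energy to free energy moves the 3-fluorophenyl member's barrier by +0.8 kcal/mol and the cyclopropyl member's by -0.5 kcal/mol; with its sign, as the cyclopropyl member's barrier less the 3-fluorophenyl member's, the gap reads +0.1 kcal/mol and then -1.2 kcal/mol: a move of 1.3 kcal/mol. For the 115 pairs counted in this class, which 80 reactions make up, by size, the median move is 0.7 kcal/mol for a barrier and 0.6 kcal/mol for a gap, and eight gaps of ten move by 1.3 kcal/mol or less; the order that is called in electronic energy, in 75 pairs, stands in free energy in 66, is turned round in none and is too close to call in 9; this pair is one of those counted. For a further pair of this class, the estimate of the gap in free energy is the gap in electronic energy, to within 1.3 kcal/mol in eight cases of ten; a single barrier moves further, though by less than twice as much: 0.7 kcal/mol in the median against 0.6 kcal/mol; how true the harmonic treatment is lies outside these numbers. The gap of this pair moves by 1.3 kcal/mol, which lies within the 1.3 kcal/mol of eight in ten; too close to call in electronic energy, the pair's order is called in free energy: the cyclopropyl member has the lower barrier.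

How often such an estimate holds was counted on some computed cases of the class; for further cases it may hold less often.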